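On seeing `C[C:8](C)=[NH:3].C=C[CH:1]([CH:2]=O)[NH2:9]>>[H]/[N:9]=[CH:1]/C=C.C[C:8](C)([NH2:3])[CH:2]=O`, the forecaster thought of a group transfer through a ring of six atoms, in which the formyl group would migrate.

Partner A is `C=C[CH:1]([NH2:9])[CH:2]=O`, which bears C1, C2, H9 and N9, and partner B is `C[C:8](C)=[NH:3]`, which bears N3 and C8. What can be read off the drawing? Two bonds form, C8-C2 and N3-H9, and two break, C2-C1 and H9-N9. C1-N9 rises to a double bond and C8-N3 drops to a single bond. So the formyl carbon C2 leaves C1 for C8, while H9 passes from N9 to N3. C8 carries two methyl groups.

What would such a step cost? The forecaster reasoned that a carbon-carbon sigma bond would be much harder to break in a pericyclic sense than a hydrogen is to shift. The forecaster judged C2 and C8 both electrophilic and expected scant donor-acceptor help for the new bond. The only real assistance should be the push from N9 as it loses H9. The two methyl groups on C8 were thought to stand in the way of the incoming formyl carbon. The forecaster concluded that all this would make for a hard step. What would the saddle point look like? The forecaster reasoned that a step close to neutral should have a central transition state. It pictured a long forming C8-C2 bond and a stretched H9-N9 bond.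

Those are expectations, and each one needs its own test. What has to be known first is where the atoms stand. Take the new carbon-carbon bond, and ask both what length it is heading for and what length it has reached at the saddle point. The optimised structures give a C8-C2 distance of 1.53 Å at the product end of the path and a C8-C2 distance of 2.33 Å at the transition state. The forecast of 2.15 Å for C8-C2 was 0.18 Å too short.

Now the hydrogen, and the bond it is leaving. The calculation sets an H9-N9 distance of 1.03 Å at the reactant end of the path beside an H9-N9 distance of 1.54 Å at the transition state. The forecast of 1.25 Å for H9-N9 was 0.29 Å too short.

The remaining two bonds of the ring deserve the same check. The breaking carbon-carbon bond shows a C2-C1 distance of 1.53 Å at the reactant end of the path and a C2-C1 distance of 2.02 Å at the transition state. The forming bond on N3 shows an N3-H9 distance of 1.02 Å at the product end of the path and an N3-H9 distance of 1.11 Å at the transition state.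

Lengths alone leave the cost open. How high is the climb, and how do the two ends of the step compare? Energies need a stated footing: unless something else is named, an energy here is an electronic energy at ωB97M-V/def2-TZVP on geometries from B3LYP-D3(BJ)/def2-SVP in the gas phase, and a barrier is counted from the separated molecules. Between the two ends of the step lies a -0.8 kcal/mol reaction energy in electronic energy between the separate, relaxed molecules of the two sides at ωB97M-V/def2-TZVP//B3LYP-D3(BJ)/def2-SVP in the gas phase. For the climb itself, on the geometries optimised at B3LYP-D3(BJ)/def2-SVP, the saddle point's and those of the minima on both sides, the barrier in electronic energy above the separated molecules in the gas phase comes to 45.9 kcal/mol at B3LYP-D3(BJ)/def2-SVP, 58.1 kcal/mol at M06-2X/def2-TZVP and 60.4 kcal/mol at ωB97M-V/def2-TZVP. The blind forecast of 44.0 kcal/mol for the barrier in electronic energy above the separated molecules at ωB97M-V/def2-TZVP//B3LYP-D3(BJ)/def2-SVP in the gas phase was 16.4 kcal/mol too low.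

Who pays for the climb? Splitting the saddle-point structure into its two partners lets each bill be read alone. The electronic distortion energy of partner B at B3LYP-D3(BJ)/def2-SVP in the gas phase, 10.6 kcal/mol, is smaller than that of partner A, 92.8 kcal/mol. Against those bills stands an electronic interaction energy of -57.4 kcal/mol between the two distorted partners at the transition state at B3LYP-D3(BJ)/def2-SVP in the gas phase.

Which pairing of orbitals lies closer in energy? The gap from the HOMO of partner A to the LUMO of partner B at B3LYP-D3(BJ)/def2-SVP, 6.8 eV, is larger than the gap from the HOMO of partner B to the LUMO of partner A at B3LYP-D3(BJ)/def2-SVP, 5.9 eV. And which way has charge moved by the saddle point? Before charge can be discussed, the measure has to be fixed: by bond order is meant the Wiberg bond order in the IAO basis, by charge the IAO charge, at B3LYP-D3(BJ)/def2-SVP. Partner B has given up 0.12 e of charge at the transition state, and partner A has taken up 0.12 e of charge at the transition state.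

The same measure answers the last question, the one about the look of the saddle point. How far has each bond come? The bond order of C8-C2 at the transition state, 0.26, is smaller than that of N3-H9, 0.66, and the bond order of H9-N9 at the transition state, 0.25, is smaller than that of C2-C1, 0.43. The two bonds that only change order show a C1-N9 bond order of 1.45 at the transition state and a C8-N3 bond order of 1.43. Bond orders mean more once they are set against the whole change each bond has to make. On the carbon side, C8-C2 stands at 28% of its change in bond order, while C2-C1 stands at 55% of its change in bond order. On the hydrogen side, N3-H9 stands at 72% of its change in bond order, and H9-N9 stands at 74% of its change in bond order. What of the sequence along the path? Along the path H9-N9 changes before C8-C2, and along the path H9-N9 and N3-H9 change together. One figure remains to be asked for. On average the four forming and breaking bonds stand at 57% of their change in bond order at the transition state. The blind forecast that the transition state would be central holds: the saddle point is central.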